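The reaction as drawn is `[nH]1c(NCC[N:2](CCNc2[nH]c3ccccc3n2)C)nc2c1cccc2.C=C[CH2:7][Br:8]>>c12ccccc2nc([nH]1)NCC[N+:2](C)([CH2:7]C=C)CCNc1[nH]c2c(n1)cccc2.[Br-:8]`. On the left, N2 of the substrate bears a methyl group and two identical two-carbon arms, each ending in a secondary amino group attached to a benzimidazole ring. In the allyl bromide, C7 bears Br8 and sits next to the carbon-carbon double bond. Comparing the two sides, N2-C7 forms and C7-Br8 breaks. On the right, N2 carries four carbon substituents and a formal positive charge, and Br8 stands alone as bromide. The change drawn is a displacement of halide from an alkyl halide by a tertiary amine. How high is the barrier of this step? How does that height depend on the kind of energy quoted, and on the zero chosen for the count?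

This paragraph keeps to the setting: gas-phase electronic energy, with barriers counted from the isolated molecules, save where noted. Both geometries and energies stem from the neural network potential OrbMol v2. In the calculation the step faces a 26.2 kcal/mol barrier above the separated molecules, in electronic energy. The next kind of energy to consider is free energy. The treatment of low modes after Grimme places the entropy of each vibration between that of a harmonic oscillator and that of a free rotor, with softer vibrations closer to the rotor, while zero-point energy and enthalpy stay harmonic. On that footing this step has a 41.2 kcal/mol barrier above the separate molecules, in free energy (Grimme's treatment of low modes, 1 atm and 298 K). On the scale of free energy, the barrier counted from the separate molecules is 15.0 kcal/mol higher than in electronic energy. The path was traced from one initial conformer.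

From where can the count for two partners begin? A second zero gives the same saddle point a 33.7 kcal/mol barrier above the two partners' complex, in electronic energy. The electronic barrier is 7.5 kcal/mol higher from the partners' complex than from the separate molecules. The free energy of the saddle point, taken from this second zero, comes to a 34.4 kcal/mol barrier above the complex of both partners, in free energy. The potential approximates ωB97M-V in def2-TZVPD.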